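`C[C:8]1=[CH:5][CH:3]=[CH:4]C1.N#C/[CH:9]=[CH:2]\C#N>>C[C@:8]12C[C@H:4]([CH:3]=[CH:5]1)[C@@H:2](C#N)[C@H:9]2C#N`

`CO[C:8]1=[CH:5][CH:3]=[CH:4]C1.N#C/[CH:9]=[CH:2]\C#N>>CO[C@:8]12C[C@H:4]([CH:3]=[CH:5]1)[C@@H:2](C#N)[C@H:9]2C#N`

The two reactions shown share their class: either one, taken from left to right as drawn, is a Diels-Alder reaction.

Notes to self: one thing separates the two structures. The methyl member has a methyl group on C8, and the methoxy member has a methoxy group there, attached through its oxygen.

Left-hand side of each: two separate molecules. One is a five-membered carbon ring with double bonds C8-C5 and C3-C4, linked by the single bond C5-C3. The other is the double-bonded pair C9-C2, with a cyano group on each carbon.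

Right-hand side of each: one bicyclic molecule holding every atom of those two. It has two bonds that the left-hand side lacks: C8-C9 forms and C4-C2 forms, and a six-membered ring closes through C8, C9, C2, C4, C3 and C5. No pair of atoms loses its bond outright. C8-C5 drops to a single bond, and so do C3-C4 and C9-C2. C5-C3 rises to a double bond.

The changed group sits directly on an atom whose bonds change, on both sides. On the left, C8 is a double-bonded ring carbon. On the right, C8 is bonded to C9, C5, the ring methylene carbon and the group.

Either member's reaction energy is a difference between the separate, relaxed molecules of the two sides: right-hand side less left-hand side; a difference of 1.0 kcal/mol or less is too close to call; above that, the lower reaction energy is the more negative or less positive one; the four numbers rest on the structures optimised at B3LYP-D3(BJ)/def2-SVP, on which the harmonic frequencies are computed at the same level; neither the level nor the medium changes: each number is a reaction energy at B3LYP-D3(BJ)/def2-SVP in the gas phase; free energy is meant at 298.15 K, with each molecule as an ideal gas at 1 atm; a product that is one molecule has less free motion than the two reactants had, and only the free energy counts that loss of entropy.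

In electronic energy the methyl member shows a reaction energy of -26.8 kcal/mol, the methoxy member one of -22.1 kcal/mol; the difference comes to 4.7 kcal/mol, and the lower value belongs to the methyl member.

The methyl member has a reaction energy of -8.2 kcal/mol in free energy, the methoxy member one of -4.4 kcal/mol: the methyl member is lower in reaction energy by 3.8 kcal/mol.

On paper, the methoxy member's reaction forwards and the methyl member's backwards add up to an exchange, whose energy is the methoxy member's reaction energy less the methyl member's.

On going from electronic energy to free energy the reaction energy of the methyl member shifts by +18.6 kcal/mol, the one of the methoxy member by +17.7 kcal/mol; the difference was +4.7 kcal/mol and becomes +3.8 kcal/mol: a change of 0.9 kcal/mol.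

In this class, where 3,577 pairs of 3,821 reactions are counted, signs aside, the median is 18.9 kcal/mol for a reaction energy's shift and 0.4 kcal/mol for a difference's change, and 0.8 kcal/mol bounds the change in eight pairs out of ten; a lower member is named in electronic energy in 2,301 pairs; in free energy that member stays lower in 2,071, gives way in none, and the call is too close in 230; that count includes this pair.

If a further pair from the class is to be judged, no correction is applied: the difference in electronic energy is taken over in free energy, and eight times out of ten that misses by 0.8 kcal/mol or less; of the 2,301 ranked pairs the ranking survives in 2,071; single reaction energies are shifted at least twice as much, 18.9 kcal/mol against 0.4 kcal/mol in the median; whether the harmonic treatment is right in itself, these counts do not say.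

This pair's own difference changes by 0.9 kcal/mol between the two settings, outside the rule's 0.8 kcal/mol; the ranking is the same both times: the methyl member lies lower in electronic energy and in free energy.

How often such an estimate holds was counted on some computed cases of the class; for further cases it may hold less often.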